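`C=[N:7][C:4](C)(N(C)C)[NH:2][CH3:6]`

Look at C4 in the drawing: this saturated carbon carries a methyl group, a dimethylamino group and two further nitrogens, N2 and N7. N2 bears one hydrogen and the methyl carbon C6, and N7 is the nitrogen of an imine, double-bonded to a methylene end. The step as drawn is `C=[N:7][C:4](C)(N(C)C)[NH:2][CH3:6]>>C=[N:7][CH3:6].[H]/[N:2]=[C:4](\C)N(C)C`. A carbon-nitrogen bond forms, two carbon-nitrogen bonds break and a carbon-nitrogen single bond becomes a double bond: this pattern the step shares with the other members of its class, steps that start from one molecule, all from a public data set, all recomputed alike. The sorting looks at the changing bonds and at which of them share an atom, at nothing beyond in the molecule; the members hold up to 10 non-hydrogen atoms.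

The starting material is one neutral molecule, and it comes apart into two neutral molecules. C6 is the carbon that changes partners: N2-C6 breaks and C6-N7 forms, which passes the methyl carbon from one nitrogen to the other. C4 loses a partner: C4-N7 breaks, and this parts the imine fragment from the carbon with the methyl and dimethylamino groups. C4-N2 rises to a double bond. At the saddle point the reacting atoms N2, C4, N7 and C6 form a ring of four atoms. One product is an imine in which N7 now bears C6 as its methyl group. The other is an amidine, new in its double bond between C4 and N2, with N2 now bearing a single hydrogen as its only other substituent.

Counted from the minimum at the reactant end of the path: electronic energies, gas phase, geometries from B3LYP-D3(BJ)/def2-SVP throughout. This step's barrier reads 77.9 kcal/mol at B3LYP-D3(BJ)/def2-SVP and 82.3 kcal/mol at ωB97M-V/def2-TZVP, a move by +4.4 kcal/mol. Among the 162 steps of its class computed alike the median move is +0.1 kcal/mol; between -2.4 kcal/mol and +4.5 kcal/mol lie eight of ten: this step lies inside that span. A small median move, +0.1 kcal/mol: the allowance is what to mind; for a next step computed alike expect the barrier at ωB97M-V/def2-TZVP within 4.4 kcal/mol of its barrier at B3LYP-D3(BJ)/def2-SVP plus the class's median: in the class itself that held for eight of ten or more of the steps. Left as it stands, this step's 77.9 kcal/mol at B3LYP-D3(BJ)/def2-SVP lies 4.4 kcal/mol from its barrier at ωB97M-V/def2-TZVP; the class's median added gives a sum of 78.0 kcal/mol, 4.3 kcal/mol away: within the allowance. This step is itself among the 162 steps counted.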